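`CC(C)C/[CH:1]=[CH:6]/[CH2:5][N+:4](C)(C)[O-:8]`

Two bonds concern you here, C1-O8 and C5-N4, and the drawing carries them both: `CC(C)C/[CH:1]=[CH:6]/[CH2:5][N+:4](C)(C)[O-:8]>>CC(C)C[C@H:1]([CH:6]=[CH2:5])[O:8][N:4](C)C`. As drawn, from left to right, this step is a [2,3]-Meisenheimer rearrangement of an allylic amine oxide.

What are you looking at on the left? An amine oxide, neutral overall, with a formal positive charge on N4 and a formal negative charge on O8. N4 carries two methyl groups, and C5 is the methylene carbon that ties it to the allylic chain. That chain has its double bond between C1 and C6, drawn trans, and C1 bears an isobutyl group.

And on the right? A neutral hydroxylamine ether, with a vinyl group on C1. Which bond is new, and which is gone? C1-O8 forms, joining the oxygen to the other end of the allylic unit, and C5-N4 breaks.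

What becomes of the double bond? C1-C6 drops to a single bond and C6-C5 rises to a double bond, and C5 is now the terminal methylene carbon of the vinyl group. Where have the formal charges gone? Neither N4 nor O8 carries one in the product. And C1 itself? On the left it is an alkene carbon; on the right it is a stereocentre, drawn with one defined configuration.

The geometries, the harmonic frequencies and the energies all come from one level, B3LYP-D3(BJ)/def2-SVP in the gas phase; the two reaction energies told here are taken between the reactant and the product, each at its lowest located minimum, as the product side's energy less the reactant side's; in this class one molecule becomes another. This step has an electronic reaction energy of -14.1 kcal/mol; with zero-point energy it stands at -15.2 kcal/mol: a correction of -1.1 kcal/mol. Every vibration keeps some energy even at absolute zero, its zero-point energy, and the correction is the change of that energy; no molecule is gained or lost here, so the correction reflects stiffer or softer vibrations, not more or fewer of them. Taking every class together, over 17,607 computed steps in which one molecule becomes another, none larger than 26 non-hydrogen atoms, the correction has a median of 0.0 kcal/mol, and four in five lie between -0.9 kcal/mol and +1.9 kcal/mol; a step of an unknown class can go by the rule by the count of molecules: its electronic reaction energy alone, with a margin of 1.9 kcal/mol. Within the class, over 91 counted steps, the correction has its median at -0.6 kcal/mol; -1.0 kcal/mol to -0.1 kcal/mol holds four of five; the step told here stands under that range. Knowing the class sharpens the estimate: take 0.6 kcal/mol off the electronic reaction energy of a further step to reach the one with zero-point energy, margin 0.5 kcal/mol, and at least four in five of the counted corrections lie that near the median; it is the correction's spread that the margin measures: how accurate the reaction energy is at this level is another matter; the class's margin, 0.5 kcal/mol, is more than half of its median correction's 0.6 kcal/mol: the class's rule tells the sign of the correction rather than its size. This step by the count of molecules: -14.1 kcal/mol unchanged, against -15.2 kcal/mol from the calculation, a gap of 1.1 kcal/mol, inside the count's margin of 1.9 kcal/mol. By the class's rule the estimate is -14.1 kcal/mol less 0.6 kcal/mol, or -14.7 kcal/mol: a gap of 0.5 kcal/mol to the computed -15.2 kcal/mol, inside that rule's margin of 0.5 kcal/mol; the nearer estimate is the class's; since the class's margin is the longer side of the class's range, a step beyond the end nearer the median can still lie inside that margin.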